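A forecaster working blind had the structures, the bonds that change, the level, the medium and the question before it; it had no number from the calculation. The reaction as drawn is `C/[N:7]=[CH:5]/C[O:6][C:3]#N>>C[N:7]([C:3]#N)[C@H:5]1C[O:6]1`. The reactant carries a methyl group on N7, and N7 is double-bonded to C5. C5 is joined to a methylene carbon, that carbon is joined to O6, and O6 is joined to C3, the carbon of a cyano group. The product `C[N:7]([C:3]#N)[C@H:5]1C[O:6]1` has a three-membered ring made of C5, the methylene carbon and O6. Its N7 carries the methyl group, the cyano group through C3, and the ring through C5. Reading the two sides against each other, the cyano group has moved from O6 to N7. N7-C3 forms, C5-O6 forms, O6-C3 breaks, and C5-N7 drops to a single bond. N7, C5, O6 and C3 are the reacting atoms, and they form a ring of four atoms at the transition state.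

The forecaster pictured the lone pair on N7 attacking C3 with O6 swinging onto C5 and the O6-C3 bond letting go. The cyano group should make C3 a good electrophile. The new three-membered ring should place the product above the reactant. The forecaster reasoned that this should shift the transition state toward the product. It argued that three simultaneous bond changes in a small ring should keep the bonds at intermediate lengths. The forecaster expected N7-C3 and O6-C3 each to stop at such a length. The surroundings would offer no strong assistance. The forecaster inferred the height of the barrier from that lack of assistance and from the constrained cyclic arrangement. The forecaster concluded that the transition state should be central.

The energies come next. The level is ωB97M-V/def2-TZVP//B3LYP-D3(BJ)/def2-SVP in the gas phase and the energies are given in electronic energy, unless something else is named; a barrier is counted from the minimum at the reactant end of the path. The step carries a reaction energy of 1.9 kcal/mol in electronic energy between the minima at the two ends of the path at ωB97M-V/def2-TZVP//B3LYP-D3(BJ)/def2-SVP in the gas phase. Over the path the calculation gives a barrier in electronic energy above the minimum at the reactant end of the path at ωB97M-V/def2-TZVP//B3LYP-D3(BJ)/def2-SVP in the gas phase that comes to 53.3 kcal/mol. The blind forecast of 44.0 kcal/mol for the barrier in electronic energy above the minimum at the reactant end of the path at ωB97M-V/def2-TZVP//B3LYP-D3(BJ)/def2-SVP in the gas phase lies 9.3 kcal/mol under the calculated value.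

The geometry of the saddle point is the next question. The new bond to the cyano carbon ends with an N7-C3 distance of 1.34 Å at the product end of the path, and the saddle point has an N7-C3 distance of 1.38 Å at the transition state. The forecast of 2.00 Å for N7-C3 is 0.62 Å longer than the calculated value. The bond from O6 to the cyano carbon starts from an O6-C3 distance of 1.29 Å at the reactant end of the path and stands at the saddle point with an O6-C3 distance of 2.26 Å at the transition state. Turning to that bond, the forecast of 1.80 Å for O6-C3 is 0.46 Å shorter than the calculated value. The ring bond C5-O6 has a C5-O6 distance of 2.15 Å and arrives at a C5-O6 distance of 1.42 Å at the product end of the path.

The electrons of the four reacting atoms can be traced as well. Bond orders are Wiberg bond orders in the IAO basis and charges are IAO charges, at B3LYP-D3(BJ)/def2-SVP. For N7 the calculation has a charge of -0.24 e on N7 at the reactant end of the path and then a charge of -0.03 e on N7 at the transition state. For O6 the pair is a charge of -0.27 e on O6 at the reactant end of the path and a charge of -0.60 e on O6 at the transition state. C3 goes with a charge of 0.30 e on C3 at the reactant end of the path and a charge of 0.21 e on C3 at the transition state. C5 has a charge of 0.01 e on C5 at the reactant end of the path and a charge of 0.12 e on C5 at the transition state.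

The saddle point itself has a bond order of 1.04 for N7-C3, a bond order of 0.16 for O6-C3 and a bond order of 0.26 for C5-O6. The old double bond stands at a bond order of 1.49 for C5-N7. N7-C3 has covered 88% of the way to its product bond order, and O6-C3 has covered 87% of the way to its product bond order. C5-O6 has covered 27% of the way to its product bond order. Along the path the bonds change in one stage, and along the path C5-O6 lags behind N7-C3. In the same way, along the path C5-O6 lags behind O6-C3. The three forming and breaking bonds have made 67% of their change in bond order on average at the transition state. On the position of the saddle point, the blind forecast that the transition state would be central does not hold: this is a late transition state.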